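Student: How far along its path does the saddle point of this step lie, and where does that stand among the steps of its class?

Tutor: Let us begin at the reactant end of the path, before any bond has begun to change, and read the two molecules as they are drawn. The reaction is `[CH2:7]=[S+:2][O-:3].CCC(=O)/[CH:9]=[CH:1]\C>>CCC(=O)[C@@H:9]1[CH2:7][S:2][O:3][C@@H:1]1C`. The step drawn here, read from left to right, is a 1,3-dipolar cycloaddition of a sulfine (a thiocarbonyl oxide) to an alkene.

One molecule, `[CH2:7]=[S+:2][O-:3]`, is the sulfine. Read along its three heavy atoms: the methylene carbon C7 is double-bonded to S2, and S2 is single-bonded to O3. S2 carries the formal positive charge and O3 the formal negative charge. C7 bears two hydrogens and no other group, and S2 bears no further group at all.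

The other molecule, `C/[CH:1]=[CH:9]\C(=O)CC`, is the alkene, and its double bond runs between C9 and C1. Each of these two carbons holds one hydrogen and one group. C9 bears the carbonyl carbon of a ketone, whose other side carries an ethyl group. C1 bears a methyl group. The two groups are drawn cis across the double bond. The carbonyl group is attached directly to C9, and its own carbon-oxygen double bond is drawn unchanged on both sides of the arrow.

Now read across to the product, `CCC(=O)[C@@H:9]1[CH2:7][S:2][O:3][C@@H:1]1C`. Two bonds form. C7-C9 forms between the methylene carbon and the ketone-bearing carbon of the alkene. O3-C1 forms between the sulfine oxygen and the methyl-bearing carbon. C7-S2 drops to a single bond, and C9-C1 drops to a single bond. S2-O3 is drawn as a single bond on both sides of the arrow. No bond of the drawn molecules breaks.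

The ring of the product holds five atoms, in the sequence C9, C7, S2, O3, C1, and it closes through the bond between C1 and C9. The formal charges on S2 and O3 are gone in the product. C9 still bears the ketone and C1 the methyl group, C7 is now a methylene group inside the ring, and both C9 and C1 are drawn as stereocentres, each with one hydrogen.

At the saddle point the reacting atoms form a ring of five atoms, and the shape there is endo, with the ketone's carbonyl group s-cis to the reacting C9-C1 double bond.

How far a bond has come means the share that it has made of its change in Wiberg bond order between the path's two ends; energies are electronic, at B3LYP-D3(BJ)/def2-SVP, in the gas phase, counted from the complex of the two partners. The barrier comes to 13.6 kcal/mol, the reaction energy to -36.5 kcal/mol. At the saddle point C7-C9 measures 2.30 Å (bond order 0.34) and O3-C1 measures 2.08 Å (bond order 0.35). On the mean the two forming bonds have come 35% of their way at the saddle point; the 299 steps of its class computed alike show a median of 37%, eight of ten between 33% and 39%: this step lies inside that span. These steps split at their median reaction energy, -30.6 kcal/mol: the more downhill half has its saddle points at a median of 36%, the other half at 38%: in this class the bonds have come less far at the saddle points of the more downhill steps; this step is of the more downhill half. Three classes computed alike, in the order of their median reaction energies, each with that median and with the median of how far the bonds have come at its saddle points: 233 steps of the kind a 1,3-dipolar cycloaddition of a diazo compound to an alkyne: -44.0 kcal/mol, 27%; this step's own class, 299 steps: -30.6 kcal/mol, 37%; 34 steps of the kind a [2+2] cycloreversion of a beta-lactam to an alkene and an isocyanate: +13.8 kcal/mol, 66%. Eight of ten or more of the steps of this step's class keep within 4 points of its median; allow for as much on a next step of the class; less far the more downhill that next step is. A basis as small as def2-SVP describes oxidised sulfur poorly. With the geometries unchanged, a better level, ωB97M-V/def2-TZVP, gives this step a barrier of 21.0 kcal/mol and a reaction energy of -31.6 kcal/mol. At ωB97M-V/def2-TZVP the median reaction energy for this step's class would be about -27 kcal/mol in place of -30.6 kcal/mol.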